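What could the forecaster see, and what was hidden from it? It saw the structures, the bonds that change, the level and the medium, and it saw no number from the calculation. The step in front of it was `CC[N+:8](=[CH2:5])[O-:9].N#C/[CH:6]=[CH:4]\C#N>>CC[N:8]1[CH2:5][C@H:6](C#N)[C@H:4](C#N)[O:9]1`. The step drawn here, read from left to right, is a 1,3-dipolar cycloaddition of a nitrone to an alkene. Partner A is `[CH2:5]=[N+:8]([O-:9])CC`, which bears C5, N8 and O9, and partner B is `N#C/[CH:6]=[CH:4]\C#N`, which bears C4 and C6. Two bonds form, C5-C6 and O9-C4, and they close a five-membered ring of N8, C5, C6, C4 and O9. In the same step C5-N8 drops to a single bond, and C6-C4 drops to a single bond.

The forecaster reasoned that the two cyano groups would lower the frontier orbitals of partner B. It expected the occupied orbital of partner A to donate into the vacant orbital of partner B. It mistook C5 for the more nucleophilic end of partner A, which in a nitrone is the oxygen, and it expected C5-C6 to be the shorter of the two forming bonds at the transition state. It expected the transition state to be easily reached. Both forming bonds should still be long there. The forecaster concluded that the transition state would lie on the early side of the path.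

What has to be known first is the height of the climb, and that needs a stated convention. Unless something else is named, barriers are counted from the complex of the two partners and given in electronic energy with zero-point energy, in the gas phase, at ωB97M-V/def2-TZVP//B3LYP-D3(BJ)/def2-SVP. For this step the calculation gives a 13.3 kcal/mol barrier at ωB97M-V/def2-TZVP//B3LYP-D3(BJ)/def2-SVP in the gas phase, in electronic energy with zero-point energy, above the complex of the two partners. The blind forecast of 12.0 kcal/mol for the barrier in electronic energy with zero-point energy above the complex of the two partners at ωB97M-V/def2-TZVP//B3LYP-D3(BJ)/def2-SVP in the gas phase proved 1.3 kcal/mol too low, which counts as a hit.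

What does that climb ask of each partner? The electronic distortion energy of partner A at B3LYP-D3(BJ)/def2-SVP in the gas phase, 18.2 kcal/mol, is larger than that of partner B, 12.5 kcal/mol. Set against this cost stands an electronic interaction energy of -30.3 kcal/mol between the two distorted partners at the transition state at B3LYP-D3(BJ)/def2-SVP in the gas phase. And what lies beyond the saddle point? The two ends of the path are separated by a -19.6 kcal/mol reaction energy at ωB97M-V/def2-TZVP//B3LYP-D3(BJ)/def2-SVP in the gas phase, in electronic energy with zero-point energy, between the minima at the two ends of the path. How many stages does the path have? Along the path the bonds change in one stage.

The next thing to pin down is the geometry of the saddle point, one forming bond at a time. The optimised structure has C5-C6 measuring 2.09 Å at the transition state. The forecast of 2.18 Å for C5-C6 proved 0.09 Å too long, which counts as a hit. The second forming bond closes onto the oxygen, and here the structure has O9-C4 measuring 2.02 Å. The forecast of 2.32 Å for O9-C4 proved 0.30 Å too long. The guess that C5-C6 would be the shorter of the two forming bonds does not hold. What are these lengths to be compared with? The finished ring has C5-C6 measuring 1.57 Å at the product end of the path and O9-C4 measuring 1.44 Å.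

The last question needs a measure other than length. The bond orders are of Wiberg's kind, in the IAO basis and the charges are IAO charges, at B3LYP-D3(BJ)/def2-SVP. How far, then, have the forming bonds come? The bond order of C5-C6 at the transition state, 0.45, and that of O9-C4, 0.41, are about the same. Of the bonds drawn double in the reactants, the structure shows a C5-N8 bond order of 1.34 at the transition state and a C6-C4 bond order of 1.32. What remains is to express the forming bonds as a share of their whole change. C5-C6 stands at 46% of its change in bond order, and O9-C4 stands at 40% of its change in bond order. On average the two forming bonds stand at 43% of their change in bond order. The blind forecast that the transition state would be early does not hold: this is a central transition state.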